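`[CH2:5]=[NH+:9][CH2-:1].CC(=O)O[CH:7]=[CH2:3]>>CC(=O)O[C@H:7]1[CH2:1][NH:9][CH2:5][CH2:3]1`

`[CH2:5]=[NH+:9][CH2-:1].CC(C)(C)[CH:7]=[CH2:3]>>CC(C)(C)[C@H:7]1[CH2:1][NH:9][CH2:5][CH2:3]1`

One class holds both reactions shown: taken from left to right as drawn, either one is a 1,3-dipolar cycloaddition of an azomethine ylide to an alkene.

Common to the acetoxy member and the tert-butyl member is the ylide on the left-hand side, in which C5 is double-bonded to the cationic N9 and N9 carries the anionic carbon C1; beside it stands an alkene with its double bond between C3 and C7. On the right-hand side of each reaction stands one molecule, a saturated five-membered ring of C7, C1, N9, C5 and C3, with a neutral N9. That ring has two bonds absent from the left-hand side: C5-C3 forms and C1-C7 forms. C5-N9 drops to a single bond, and C3-C7 drops to a single bond. The one group that is changed is the substituent on C7: acetoxy, attached through its oxygen, in the acetoxy member; tert-butyl, attached through its quaternary carbon, in the tert-butyl member. On both sides of each reaction it stands directly on C7, an atom whose bonds change, and on the right-hand side that atom is the ring carbon between C1 and C3.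

For both members the reaction energy is taken between the separate, relaxed molecules of the two sides, right-hand side less left-hand side; reactants and products keep the structures optimised at B3LYP-D3(BJ)/def2-SVP, at whichever level their energy is computed; two reaction energies within 1.0 kcal/mol of each other are too close to call; otherwise the more negative one is named as the lower; gas phase and electronic energy are common to the four reaction energies.

At B3LYP/def2-SVP, -61.8 kcal/mol is computed as the reaction energy of the acetoxy member, -58.3 kcal/mol as that of the tert-butyl member: a difference of 3.5 kcal/mol, and the acetoxy member lies lower.

The reaction energies at B3LYP-D3(BJ)/def2-SVP are -67.7 kcal/mol (the acetoxy member) and -65.5 kcal/mol (the tert-butyl member): the acetoxy member is lower in reaction energy by 2.2 kcal/mol.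

On paper, the tert-butyl member's reaction forwards and the acetoxy member's backwards add up to an exchange, whose energy is the tert-butyl member's reaction energy less the acetoxy member's.

As the level changes, the acetoxy member's reaction energy shifts by -5.9 kcal/mol, the tert-butyl member's by -7.2 kcal/mol; with its sign, the difference is +3.5 kcal/mol before and +2.2 kcal/mol after the change, 1.3 kcal/mol apart.

The count for this class covers 381 pairs built from 354 reactions: 0.7 kcal/mol is the median size of a difference's change, 7.8 kcal/mol that of a reaction energy's shift; in eight pairs out of ten the change is 1.3 kcal/mol or less; a lower member can be named at B3LYP/def2-SVP in 302 pairs: at B3LYP-D3(BJ)/def2-SVP the same member is lower in 269, the other in 2, and the call is too close in 31; this pair is part of that count.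

If a further pair from the class is to be judged, the difference at B3LYP-D3(BJ)/def2-SVP can be put equal to the one at B3LYP/def2-SVP, a rule that is off by 1.3 kcal/mol or less eight times out of ten; in 269 of the 302 ranked pairs the lower member stays the same; for a single reaction energy the median shift is 7.8 kcal/mol, two times the difference's 0.7 kcal/mol or more; agreement between the two settings is counted; the accuracy of either level is a separate matter.

This pair's own difference changes by 1.3 kcal/mol between the two settings, within the rule's 1.3 kcal/mol; the ranking is the same both times: the acetoxy member lies lower at B3LYP/def2-SVP and at B3LYP-D3(BJ)/def2-SVP.

How often such an estimate holds was counted on some computed cases of the class; for further cases it may hold less often.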